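Which bonds change in the step `C[C:9]#[N+:2][CH2-:1].C[C:5]#[C:7]c1cccnc1>>C[C:9]1=[N:2][CH2:1][C:7](c2cccnc2)=[C:5]1C`, and how high is its barrier?

In `C[C:9]#[N+:2][CH2-:1]` a methyl group sits on C9, N2 next to it carries a formal positive charge, and C1 is a methylene end with a formal negative charge. In `C[C:5]#[C:7]c1cccnc1` a methyl group sits on C5, and C7 carries a pyridine ring, joined through the ring carbon next but one to the ring nitrogen. As drawn, from left to right, this step is a 1,3-dipolar cycloaddition of a nitrile ylide to an alkyne.

Two bonds form between the molecules: C9-C5 joins the two carbons that bear methyl groups, and C1-C7 joins the methylene end to the carbon that bears the pyridine ring. The product `C[C:9]1=[N:2][CH2:1][C:7](c2cccnc2)=[C:5]1C` holds a new five-membered ring of four carbons and one nitrogen, and it has no formal charges. In this ring C5-C7, a triple bond in the alkyne, is a double bond, and the carbon-nitrogen triple bond of the ylide as drawn is a double bond as well. C1 is now a ring methylene group bonded to N2 and C7.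

B3LYP-D3(BJ)/def2-SVP, gas phase, for energies, geometries and harmonic frequencies alike; in this class two molecules meet at the saddle point, and both barriers count from the separated molecules. The energy that vibrations keep at absolute zero, the zero-point energy, differs between starting point and saddle point: that difference is added to the electronic barrier. This step has an electronic barrier of 6.1 kcal/mol; with zero-point energy it stands at 6.8 kcal/mol: a correction of +0.7 kcal/mol. 167 steps of the class are counted: their median correction is +0.9 kcal/mol, and four of five run from +0.5 kcal/mol to +1.2 kcal/mol; this step's correction lies inside that range. The rule to carry over: electronic barrier plus 0.9 kcal/mol gives the barrier with zero-point energy, within 0.4 kcal/mol for at least four in five counted steps. Tried on this step: 6.1 kcal/mol and 0.9 kcal/mol add up to 7.0 kcal/mol; the calculation gives 6.8 kcal/mol: 0.2 kcal/mol off, inside the margin.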